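Which groups sit on the atoms that react? The step as drawn is `C[C:9](C)=[S+:1][O-:5].C[C:3]#[C:6]C1CCC1>>C[C:9]1(C)[S:1][O:5][C:3](C)=[C:6]1C1CCC1`.

As drawn, from left to right, this step is a 1,3-dipolar cycloaddition of a sulfine (a thiocarbonyl oxide) to an alkyne.

On the left stands the sulfine `C[C:9](C)=[S+:1][O-:5]`. Its carbon C9 carries two methyl groups and is doubly bonded to S1. S1 bears the formal positive charge, and O5, bonded to S1, bears the formal negative charge.

Beside it stands the alkyne `C[C:3]#[C:6]C1CCC1`. The two ends of its triple bond C6-C3 carry different groups: C3 has a methyl group and C6 a cyclobutyl group, a ring of four carbons joined to C6 through one of them. None of the three carbons C9, C3 and C6 bears a hydrogen.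

Which end of the alkyne meets which end of the sulfine? Two bonds form. The new bond C9-C6 joins the carbon with the two methyl groups to the alkyne carbon with the cyclobutyl group, and the new bond O5-C3 joins the oxygen to the alkyne carbon with the methyl group.

What becomes of the multiple bonds? C9-S1 drops to a single bond. C6-C3, triple on the left, is a double bond on the right.

What stands on the right? The product `C[C:3]1=[C:6](C2CCC2)[C:9](C)(C)[S:1][O:5]1` is a single molecule without formal charges, and it holds a ring of five atoms: C9, S1, O5, C3 and C6.

Both reaction energies are taken between the separate, relaxed molecules of the two sides, the reactant side's energy being taken off the product side's; everything here is at B3LYP-D3(BJ)/def2-SVP in the gas phase, the geometries and harmonic frequencies too; in this class two molecules become one; each species counts as an ideal gas at 1 atm, 298.15 K. This step's reaction energy: -54.2 kcal/mol in electronic energy, -34.0 kcal/mol in free energy; the correction is +20.2 kcal/mol. Two molecules end as one, so free motion has turned into vibration: the entropy term alone comes to +17.1 kcal/mol; the rest of the correction, +3.1 kcal/mol, is zero-point energy and thermal enthalpy. Class aside, over 22,021 computed steps in which two molecules become one, none larger than 28 non-hydrogen atoms, the median correction is +18.1 kcal/mol, four in five from +16.1 kcal/mol to +19.7 kcal/mol; where no class is known, add 18.1 kcal/mol to the electronic reaction energy and keep a margin of 2.0 kcal/mol. That margin comes from the classes counted, most of them cycloadditions, and does not hold for every class: many steps that join two molecules add only about 15 kcal/mol. Set apart as this class, 679 counted steps show a median correction of +17.8 kcal/mol, with +16.3 kcal/mol to +19.2 kcal/mol for four in five; this step's own correction lies over that range. With the class known, add 17.8 kcal/mol to a further step's electronic reaction energy to get the one in free energy, with a margin of 1.5 kcal/mol, as far as that range reaches from the median; neither margin says how accurate a reaction energy is at this level: each measures the spread of the correction. On this step, by the count of molecules alone, -54.2 kcal/mol plus 18.1 kcal/mol gives -36.1 kcal/mol, 2.1 kcal/mol from the computed -34.0 kcal/mol: outside the count's margin of 2.0 kcal/mol. By the class's median, -54.2 kcal/mol plus 17.8 kcal/mol, the estimate for this step is -36.4 kcal/mol: a gap of 2.4 kcal/mol to the computed -34.0 kcal/mol, outside the class's margin of 1.5 kcal/mol; on this step the rule by the count of molecules is the closer of the two. A basis as small as def2-SVP describes oxidised sulfur poorly. With the geometries unchanged, a better level, ωB97M-V/def2-TZVP, gives this step an electronic reaction energy of -44.4 kcal/mol.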